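What sits on the reacting atoms? The drawing has to answer that, so here it is: `CC[C:2]#[N+:7][CH2-:9].CC(C)/[CH:4]=[CH:3]\C>>CC[C:2]1=[N:7][CH2:9][C@@H:4](C(C)C)[C@H:3]1C`. C2 carries an ethyl group and is tied by a triple bond to N7, which bears the positive charge. N7 also holds C9, a methylene end with the negative charge. In the alkene, C3 carries a methyl group and C4 an isopropyl group, and the two stand cis across the double bond. C2-C3 forms and C9-C4 forms. The drawn product is a five-membered ring with one nitrogen and a carbon-nitrogen double bond.

As drawn, from left to right, this step is a 1,3-dipolar cycloaddition of a nitrile ylide to an alkene.

What has to be known next is the height of the climb. The forecaster reasoned that C9 was a powerful nucleophile and that the bent ylide would need little distortion. The intrinsic barrier should therefore be low. The forecaster argued that an alkene with only alkyl groups would offer no low-lying acceptor orbital and would raise the barrier. It thought the cis methyl and isopropyl groups would add to that cost. For the energy released, the forecaster reasoned that two pi bonds would be traded for two sigma bonds and that the charge separation of the ylide would be lost. It expected the substituents on the new ring to temper that release slightly.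

Any figure needs its terms stated: energies are given in electronic energy at ωB97M-V/def2-TZVP//B3LYP-D3(BJ)/def2-SVP in the gas phase and a barrier is counted from the separated molecules, unless something else is named. How high, then, is the climb? The calculation arrives at a barrier that comes to 9.4 kcal/mol above the separated molecules, in electronic energy at ωB97M-V/def2-TZVP//B3LYP-D3(BJ)/def2-SVP in the gas phase. On that height, the blind forecast of 16.0 kcal/mol for the barrier in electronic energy above the separated molecules at ωB97M-V/def2-TZVP//B3LYP-D3(BJ)/def2-SVP in the gas phase lies 6.6 kcal/mol over the calculated value.

Is that count tied to its starting point? What if the count opens from the pair already in contact? The climb then stands at a barrier that comes to 13.7 kcal/mol above the complex of the two partners, in electronic energy at ωB97M-V/def2-TZVP//B3LYP-D3(BJ)/def2-SVP in the gas phase. How far apart do the two starting points lie? Counted from the complex of the two partners the barrier in electronic energy at B3LYP-D3(BJ)/def2-SVP in the gas phase is 5.9 kcal/mol higher than counted from the separated molecules. One caution: in a basis of this size each partner borrows the other's basis functions once the two are close, which lowers the complex and the transition state by a few kcal/mol against the separated molecules (basis-set superposition).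

Does the figure depend on the method, with the geometries left untouched? With the saddle point and the minima on both sides kept as optimised at B3LYP-D3(BJ)/def2-SVP, the barrier in electronic energy above the separated molecules in the gas phase comes to 6.5 kcal/mol at B3LYP-D3(BJ)/def2-SVP, 8.6 kcal/mol at B3LYP-D3(BJ)/def2-TZVP, 8.3 kcal/mol at M06-2X/6-311+G(d,p), 5.8 kcal/mol at PBE0-D3(BJ)/def2-SVP and 9.4 kcal/mol at ωB97M-V/def2-TZVP. How far does each single change move it? From B3LYP-D3(BJ)/def2-SVP to B3LYP-D3(BJ)/def2-TZVP//B3LYP-D3(BJ)/def2-SVP the barrier, counted from the separated molecules, rises by 2.1 kcal/mol; both barriers are in electronic energy in the gas phase. Next, from B3LYP-D3(BJ)/def2-SVP to M06-2X/6-311+G(d,p)//B3LYP-D3(BJ)/def2-SVP the barrier, counted from the separated molecules, rises by 1.8 kcal/mol; both barriers are in electronic energy in the gas phase. Then, from B3LYP-D3(BJ)/def2-SVP to PBE0-D3(BJ)/def2-SVP//B3LYP-D3(BJ)/def2-SVP the barrier, counted from the separated molecules, moves by 0.7 kcal/mol: the two values count as about the same; both barriers are in electronic energy in the gas phase.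

Where does the step lead? The path ends with a reaction energy that comes to -73.2 kcal/mol between the minima at the two ends of the path, in electronic energy at ωB97M-V/def2-TZVP//B3LYP-D3(BJ)/def2-SVP in the gas phase. Its other account shows a reaction energy that comes to -64.4 kcal/mol between the minima at the two ends of the path, in electronic energy at B3LYP-D3(BJ)/def2-SVP in the gas phase. The full balance stands at a reaction energy that comes to -77.5 kcal/mol between the separate, relaxed molecules of the two sides, in electronic energy at ωB97M-V/def2-TZVP//B3LYP-D3(BJ)/def2-SVP in the gas phase. The blind forecast of -60.0 kcal/mol for the reaction energy in electronic energy between the separate, relaxed molecules of the two sides at ωB97M-V/def2-TZVP//B3LYP-D3(BJ)/def2-SVP in the gas phase lies 17.5 kcal/mol over the calculated value.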